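`COC(=O)C[N:2]=[N+:8]=[N-:7].C/[CH:5]=[CH:4]/CO`

Start with the ring of five reacting atoms, N2, N8, N7, C5 and C4, and keep it in view as you read the reaction as drawn: `COC(=O)C[N:2]=[N+:8]=[N-:7].C/[CH:5]=[CH:4]/CO>>COC(=O)C[N:2]1[N:8]=[N:7][C@@H:5](C)[C@@H:4]1CO`. As drawn, from left to right, this step is a 1,3-dipolar cycloaddition of an azide to an alkene.

Read the azide along its chain. N2 is the nitrogen joined to the methylene group, and that methylene group leads on to the methyl ester. N8 is the middle nitrogen, and N7 is the terminal one. Now read the alkene. C5 carries the methyl group, C4 carries the hydroxymethyl group, and the two substituents are drawn trans across C4-C5.

Next compare the two sides of the arrow. Two bonds form, N2-C4 and N7-C5. N2-N8 drops to a single bond, and C4-C5 drops to a single bond. You can see the result in the drawn product: a five-membered ring, with the ester arm on N2, the hydroxymethyl group on C4 and the methyl group on C5, and with C4 and C5 as stereocentres. The drawing tells you which atoms join. It leaves open how high the path climbs and where on the path its transition state lies.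

Two conventions for the numbers to come. Throughout, energies are given in electronic energy at B3LYP-D3(BJ)/def2-SVP in the gas phase and a barrier is counted from the complex of the two partners, unless something else is named. Likewise, bond orders are Wiberg bond orders in the IAO basis and charges are IAO charges. In the calculation, the path runs in one stage.

Now walk along that path from the reactant end. Put one finger on N2 and C4, and another on N7 and C5. The point at 24% of the stretch of the path in which the bonds change has an electronic energy at B3LYP-D3(BJ)/def2-SVP in the gas phase of 19.3 kcal/mol above the complex of the two partners, with 2.36 Å for N2-C4 (bond order 0.14), 2.39 Å for N7-C5 (0.16). Where does the transition state lie? The transition state comes at 42% of the stretch of the path in which the bonds change. How high is it? The calculation gives a barrier of 21.6 kcal/mol at B3LYP-D3(BJ)/def2-SVP in the gas phase, in electronic energy, above the complex of the two partners. Right beside it stands a barrier of 25.1 kcal/mol at ωB97M-V/def2-TZVP//B3LYP-D3(BJ)/def2-SVP in the gas phase, in electronic energy, above the complex of the two partners. How far have the forming bonds come there in bond order? At the transition state the two forming bonds stand, on average, at 32% of their change in bond order; under 40% counts as early and over 60% as late, so it is early; the per cent of the stretch measures something else, the place on the way.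

Stay with N2-C4 and N7-C5 to the close of the stretch: what lengths and bond orders do you find at its closing point? The point at 100% of the stretch of the path in which the bonds change has an electronic energy at B3LYP-D3(BJ)/def2-SVP in the gas phase of 12.1 kcal/mol below the complex of the two partners, with 1.60 Å for N2-C4 (bond order 0.89), 1.54 Å for N7-C5 (0.94). From the point at 100% of that stretch the energy has 9.8 kcal/mol yet to fall to the minimum at the product end of the path. The step comes out with a -21.9 kcal/mol reaction energy at B3LYP-D3(BJ)/def2-SVP in the gas phase, in electronic energy, between the minima at the two ends of the path.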